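`C[CH:8]1[C:5](=O)[O:6][C:1]1=O`

A four-membered ring carries two carbonyl groups here, one on either side of the ring oxygen O6, and the ring carbon C8 between them bears a methyl group and one hydrogen. The reaction as drawn is `C[CH:8]1[C:5](=O)[O:6][C:1]1=O>>C[CH:8]=[C:5]=O.O=[C:1]=[O:6]`. The steps of one class all share one pattern of changing bonds between the same elements; in this step a carbon-carbon bond breaks, a carbon-oxygen bond breaks, a carbon-carbon single bond becomes a double bond and a carbon-oxygen single bond becomes a double bond; the members are steps that start from one molecule, taken from two public data sets and computed anew. In the steps of one class the same bonds change and the same ones share an atom; the members have at most 9 non-hydrogen atoms. The reactant `C[CH:8]1[C:5](=O)[O:6][C:1]1=O` is a cyclic anhydride of seven non-hydrogen atoms: four in the ring, plus the methyl carbon and the two carbonyl oxygens outside it. Its ring runs from C8 to C5, from C5 to O6, from O6 to C1 and from C1 back to C8, and all four of these bonds are reacting bonds. C1 and C5 are carbonyl carbons that bear no hydrogen, and O6 is single-bonded to both of them. The two bonds that break, C8-C1 and C5-O6, lie opposite each other in the ring and share no atom. The one molecule gives two. C8-C5 and C1-O6 each rise to a double bond. The products are methylketene `C[CH:8]=[C:5]=O`, in which C5 bears two double bonds, to C8 and to its carbonyl oxygen, and carbon dioxide `O=[C:1]=[O:6]`, in which C1 bears two double bonds, to O6 and to its carbonyl oxygen. Both barriers count from the minimum at the reactant end of the path, at B3LYP-D3(BJ)/def2-SVP in the gas phase, with geometries and harmonic frequencies of that level; in this class one molecule passes through the saddle point. Zero-point energy is what a molecule's vibrations keep at absolute zero; a barrier takes in its change from starting point to saddle point. This step's barrier is 33.7 kcal/mol in electronic energy and 31.5 kcal/mol with zero-point energy: a correction of -2.2 kcal/mol. 90 of this class's steps give a median correction of -3.1 kcal/mol; their middle four fifths span -4.0 kcal/mol to -2.4 kcal/mol; the step told here lies over that range. With 3.1 kcal/mol taken off, the electronic barrier met the barrier with zero-point energy within 0.9 kcal/mol in at least four of five counted steps; the same serves for a further step of the class. Here: 30.6 kcal/mol with the median correction, 31.5 kcal/mol by the calculation: 0.9 kcal/mol apart, inside the margin; the margin is the longer of that range's two sides from the median, so a step beyond the end nearer the median can still lie inside it.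

How often such an estimate holds was counted on some computed cases of the class; for further cases it may hold less often.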